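I start with the groups on the reacting atoms. Here is the acetamido reaction as drawn: `CC(=O)N[c:3]1o[cH:1][cH:7][cH:5]1.CC/[CH:6]=[N:4]/C>>CC[C@H:6]1[C@H:1]2O[C@:3](NC(C)=O)([CH:5]=[CH:7]2)[N:4]1C`. The furan `CC(=O)N[c:3]1[cH:5][cH:7][cH:1]o1` carries the acetamido group on C3, bound through its nitrogen. C3 sits beside the ring oxygen. The other member has an ethyl group on that same carbon: `CC[c:3]1[cH:5][cH:7][cH:1]o1`. C1, on the other side of the oxygen, carries a hydrogen. The imine `CC/[CH:6]=[N:4]/C` is the same in both members. It has an ethyl group on C6 and a methyl group on N4.

Two bonds form: C1-C6 and C3-N4. C6-N4 drops to a single bond. C7-C5 rises to a double bond. C5-C3 and C1-C7 each drop to a single bond. The one group that changes sits directly on C3, and C3 takes a new bond to N4.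

What would the change do? The forecaster reasoned that the ethyl group would be a weak donor into the furan. The forecaster reasoned that the acetamido nitrogen would conjugate its lone pair into the ring. That lone pair should raise the filled frontier orbital of the furan, and that orbital should then interact better with the imine. The forecaster argued that the same nitrogen would also help C3 during its rehybridization. The forecaster expected the acetamido member to have the lower barrier, and it guessed the size of the gap as well.

Unless something else is named, an energy here is an electronic energy at ωB97M-V/def2-TZVP on geometries from B3LYP-D3(BJ)/def2-SVP in the gas phase and a barrier is counted from the separated molecules. The blind forecast that the acetamido member would have the lower barrier holds: the barrier in electronic energy above the separated molecules at ωB97M-V/def2-TZVP//B3LYP-D3(BJ)/def2-SVP in the gas phase for the ethyl member, 26.0 kcal/mol, is higher than that for the acetamido member, 23.9 kcal/mol. As for the size of the gap, the blind forecast of 3.0 kcal/mol for the gap by which the acetamido member would lie below the other, both barriers taken in electronic energy above the separated molecules at ωB97M-V/def2-TZVP//B3LYP-D3(BJ)/def2-SVP in the gas phase, came out 0.9 kcal/mol too large, which counts as a hit. In the calculation, the barrier in electronic energy above the separated molecules at ωB97M-V/def2-TZVP//B3LYP-D3(BJ)/def2-SVP in the gas phase of the acetamido member lies 2.1 kcal/mol below that of the ethyl member.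

Now I turn to the two transition states. Each is exo, and the reacting atoms form a ring of six atoms. I ask about C3-N4, on the carbon with the changed group. The other new bond is C1-C6, at the unsubstituted end of the diene. By bond order is meant the Wiberg bond order in the IAO basis, at B3LYP-D3(BJ)/def2-SVP. The two members are about the same in the C1-C6 distance, the C3-N4 distance, the share of its change in bond order that C1-C6 has made and the share of its change in bond order that C3-N4 has made, all at the transition state.

Where on the path does each saddle point stand? The transition state is central in both members.

Where does the step end? For the two products, the reaction energy in electronic energy between the separate, relaxed molecules of the two sides at ωB97M-V/def2-TZVP//B3LYP-D3(BJ)/def2-SVP in the gas phase for the acetamido member, -7.3 kcal/mol, is lower than that for the ethyl member, -4.2 kcal/mol.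

I look once more at the two barriers, on the geometries themselves. The barrier in electronic energy above the separated molecules at B3LYP-D3(BJ)/def2-SVP in the gas phase for the ethyl member, 23.3 kcal/mol, is higher than that for the acetamido member, 21.5 kcal/mol.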